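`C[SiH:2](C)[CH2:1][CH:8]=[O:9]`

The bonds to be made and broken, Si2-O9 and Si2-C1, can be read off the drawn reaction: `C[SiH:2](C)[CH2:1][CH:8]=[O:9]>>C[SiH:2](C)[O:9][CH:8]=[CH2:1]`. The step drawn here, read from left to right, is a 1,3-shift of a silyl group from carbon to oxygen. The reactant is a small neutral aldehyde with a silicon atom on the carbon next to the carbonyl group. Its reacting atoms form a chain that runs Si2, C1, C8, O9. Si2 bears two methyl groups and one hydrogen, and its fourth bond goes to C1. C1 is a methylene carbon, with two hydrogens, one bond to Si2 and one bond to C8. C8 is the aldehyde carbon: it bears one hydrogen, a single bond to C1 and a double bond to O9. O9 is bonded to C8 alone and carries no formal charge. In the drawn reactant, Si2 and O9 are joined only through C1 and C8. One bond forms, one breaks, and two change their order. Si2-O9 forms. Si2-C1 breaks. C1-C8 rises to a double bond. C8-O9 drops to a single bond. The two methyl groups and the hydrogen on Si2 are the same on both sides of the arrow, and so are the hydrogen on C8 and the two hydrogens on C1. One molecule stands on each side, with the same atoms, so the two structures are isomers. New in the product is the oxygen link: O9 now bears Si2 and C8, and C1 is the methylene end of a vinyl group, which makes the product a silyl enol ether. Counted from the reactant at its lowest located minimum; in this class one molecule passes through the saddle point; all at B3LYP-D3(BJ)/def2-SVP in the gas phase, the geometries and harmonic frequencies too. Added here is the change in zero-point energy, the energy that a molecule's vibrations keep even at absolute zero. In electronic energy 35.0 kcal/mol, with zero-point energy 34.3 kcal/mol: this reaction's correction comes to -0.7 kcal/mol. Four in five of 135 counted reactions of the class show a correction from -1.2 kcal/mol to -0.8 kcal/mol, median -1.0 kcal/mol. A margin of 0.2 kcal/mol around the electronic barrier less 1.0 kcal/mol took in at least four in five of these reactions: keep it for a further reaction. 35.0 kcal/mol less 1.0 kcal/mol leaves 34.0 kcal/mol; computed: 34.3 kcal/mol; the gap, 0.3 kcal/mol, lies outside the margin.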